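`[BH3-:2][NH3+:4].C/[CH:8]=[N:9]/C`

Question: what does exchanging the methyl group on C8 of `C/[CH:8]=[N:9]/C` for a 3-fluorophenyl group, as in `C/N=C/c1cccc(F)c1`, do to the hydrogen transfer from `[BH3-:2][NH3+:4]`?

Two bonds have to form, H4-N9 and H2-C8, and two have to break, H4-N4 and B2-H2, while C8-N9 drops to a single bond. H2 thus passes from B2 to C8, and H4 passes from N4 to N9. The products are `BN` with `CCNC` in the methyl member and `BN` with `CNCc1cccc(F)c1` in the 3-fluorophenyl member.

The exchanged group stands directly on C8, an atom that takes up a new bond to hydrogen, and N9 is its neighbour. In the 3-fluorophenyl member a ring carbon is joined to C8, and the fluorine sits further off, at the meta position of that ring. N9 carries a methyl group in both members, and the hydrogen source is the same molecule.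

What happens to the barrier? Energies are given in electronic energy at ωB97M-V/def2-TZVP//B3LYP-D3(BJ)/def2-SVP in the gas phase, unless something else is named, and a barrier is counted from the separated molecules. For this pair, from the methyl member to the 3-fluorophenyl member the barrier in electronic energy above the separated molecules at ωB97M-V/def2-TZVP//B3LYP-D3(BJ)/def2-SVP in the gas phase goes up by 1.3 kcal/mol, from 12.7 kcal/mol to 14.0 kcal/mol.

The next matter is the transition state of each member. Bond orders are Wiberg bond orders in the IAO basis, at B3LYP-D3(BJ)/def2-SVP. H2 is the hydrogen that arrives at the substituted carbon, and the question there is how B2-H2 and H2-C8 stand against each other. B2-H2 and H2-C8 are about equally far along at the transition state of the methyl member.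

Then comes H4, which travels to the neighbour of C8. How do its two bonds compare in each member? H4-N4 and H4-N9 are about equally far along at the transition state of the methyl member, and H4-N4 and H4-N9 are about equally far along at the transition state of the 3-fluorophenyl member.

Where on the path does the saddle point lie? The transition state is early in both members. Set side by side, the two members are about the same in the H4-N9 distance, the H2-C8 distance, the H4-N4 distance, the B2-H2 distance, the mean share of their change in bond order that the four forming and breaking bonds have made and the synchronicity, all at the transition state.

Where does the step end? The reaction energy in electronic energy between the separate, relaxed molecules of the two sides at ωB97M-V/def2-TZVP//B3LYP-D3(BJ)/def2-SVP in the gas phase for the 3-fluorophenyl member, -25.7 kcal/mol, is higher than that for the methyl member, -26.8 kcal/mol.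

The comparison closes at the geometry's own level, where the barrier in electronic energy above the separated molecules at B3LYP-D3(BJ)/def2-SVP in the gas phase for the methyl member, 5.2 kcal/mol, is lower than that for the 3-fluorophenyl member, 6.9 kcal/mol.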